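`c1ccc([C:2]#[N+:1][S-:5])cc1.CS[C:4]#[CH:6]>>CS[c:4]1[c:2](-c2ccccc2)[n:1][s:5][cH:6]1`

`c1ccc([C:2]#[N+:1][S-:5])cc1.COC[C:4]#[CH:6]>>COC[c:4]1[c:2](-c2ccccc2)[n:1][s:5][cH:6]1`

The two reactions shown share their class: either one, taken from left to right as drawn, is a 1,3-dipolar cycloaddition of a nitrile sulfide to an alkyne.

Both reactions have the same molecule on the left-hand side, `[S-:5][N+:1]#[C:2]c1ccccc1`: a phenyl group on C2, C2 triply bonded to N1, and N1 bonded to S5, with a formal positive charge on N1 and a formal negative charge on S5. Its partner on that side is in each case a terminal alkyne, with the triple bond C4-C6, a hydrogen on C6 and the varied group on C4. The right-hand side of each reaction is one molecule, a five-membered ring that runs N1, C2, C4, C6, S5 and back to N1 and carries no formal charges. Two bonds are new in both reactions: C2-C4 and S5-C6. No bond between labelled atoms is gone; C2-N1 and C4-C6, each triple on the left-hand side, are ring bonds on the right-hand side and are no longer drawn triple. The one group that is changed stands on C4, an atom whose bonds change. In the methylthio member, `[CH:6]#[C:4]SC`, the sulfur of the group is bonded directly to C4, and a methyl group sits on that sulfur. In the methoxymethyl member, `[CH:6]#[C:4]COC`, a methylene carbon is bonded to C4, and the methoxy oxygen stands on this methylene carbon. On the right-hand side each group stands on C4, now a ring atom between C2 and C6.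

Only the medium changes; the reaction energies stay electronic and at B3LYP-D3(BJ)/def2-SVP; structures are not part of the comparison: reactants and products are the gas-phase ones in both media; lower means more negative or less positive, and a lower member is named only where the two differ by more than 1.0 kcal/mol; both reaction energies are defined alike: the difference between the separate, relaxed molecules of the two sides, with the left-hand side subtracted.

For the reaction energy in the gas phase the calculation returns -78.6 kcal/mol for the methylthio member and -81.6 kcal/mol for the methoxymethyl member; the two differ by 3.0 kcal/mol, with the methoxymethyl member the lower.

In a conductor-like polarizable continuum model of acetonitrile the methylthio member shows a reaction energy of -75.7 kcal/mol, the methoxymethyl member one of -78.0 kcal/mol: a difference of 2.3 kcal/mol, and the methoxymethyl member lies lower.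

Subtracting the methylthio member's reaction energy from the methoxymethyl member's gives the energy of a formal exchange: the methoxymethyl member's reaction forwards, the methylthio member's backwards.

Putting the conductor-like model of acetonitrile in place of the gas phase shifts the methylthio member's reaction energy by +2.9 kcal/mol and the methoxymethyl member's by +3.6 kcal/mol: the difference goes from -3.0 kcal/mol to -2.3 kcal/mol, a change of 0.7 kcal/mol.

In this class, where 434 pairs of 325 reactions are counted, 0.4 kcal/mol is the median size of a difference's change, 3.4 kcal/mol that of a reaction energy's shift; in eight pairs out of ten the change is 0.9 kcal/mol or less; a lower member can be named in the gas phase in 229 pairs: in the conductor-like model of acetonitrile the same member is lower in 196, the other in 6, and the call is too close in 27; the pairs counted for the class include this pair.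

For a pair of the class that was not counted, take the difference in the conductor-like model of acetonitrile to be its value in the gas phase: within 0.9 kcal/mol of that value eight times out of ten; of the 229 ranked pairs the ranking survives in 196; one reaction energy alone shifts by 3.4 kcal/mol in the median, at least double the 0.4 kcal/mol of a difference; what is measured is the change of medium, not the error of the continuum model.

Carried over unchanged, this pair's difference would be off by 0.7 kcal/mol, within the 0.9 kcal/mol allowed; and the methoxymethyl member keeps the lower reaction energy from the gas phase to the conductor-like model of acetonitrile.

How often such an estimate holds was counted on some computed cases of the class; for further cases it may hold less often.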